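The forecaster thought at once that stripping two hydrogens from one saturated carbon and pairing them up should be very costly. The starting material is `N#CC1COC1`, a four-membered ring of three carbons and one oxygen, with a cyano group on the carbon across from the oxygen. With labels it reads `N#CC1C[O:9][CH2:1]1`. C1 is a ring methylene carbon bonded to O9, and it carries H1a and H1b. In this step C1-H1a breaks, C1-H1b breaks, and H1a-H1b forms, so that dihydrogen `[H][H]` leaves and the ring stays behind as `N#C[C@H]1C[O+:9]=[C-:1]1`, drawn with a negative formal charge on C1 and a positive one on O9. The three reacting atoms, C1, H1a and H1b, make up a three-membered ring at the transition state.

The forecaster reasoned that two strong carbon-hydrogen bonds would have to be largely given up while the new bond between the hydrogens was still immature. It reasoned that a divalent carbon would have to be created as well, and it expected that to add to the cost. The forecaster argued that a lone pair on O9 should feed into the empty orbital of the emerging divalent carbon, and that part of this help would already be felt at the transition state. The forecaster held that the cyano group would be a spectator. The forecaster judged that the small ring would change the cost hardly at all. From these thoughts it guessed its barrier.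

On geometry, the forecaster pictured a lopsided transition state. It expected H1a to have moved well away from C1 and to be largely attached to H1b already. H1b was expected to sit still fairly close to C1, stretched but held, as if plucked off by its departing partner. The forecaster concluded that product-like features would prevail, so it expected a late transition state.

Now to the calculation, geometry first. Both bonds begin alike: the calculation gives C1-H1a measuring 1.10 Å at the reactant end of the path and C1-H1b measuring 1.10 Å. At the saddle point it finds 0.96 Å for H1a-H1b and 1.80 Å for C1-H1a and 1.26 Å for C1-H1b at the transition state, while the free dihydrogen molecule ends with H1a-H1b measuring 0.76 Å at the product end of the path. As to the course of the reaction, the path runs in one stage.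

How far has each bond changed at the top? For what comes next, the bond orders are of Wiberg's kind, in the IAO basis and the charges are IAO charges. The calculation shows that the bond order of C1-H1b at the transition state, 0.57, is larger than that of C1-H1a, 0.50, and the new contact between the hydrogens has a bond order of 0.37 for H1a-H1b at the transition state. The link from the ring oxygen to the reacting carbon shows a bond order of 1.21 for O9-C1. In terms of progress, on average the three forming and breaking bonds stand at 42% of their change in bond order, and the calculation assigns a synchronicity of 0.93 at the transition state. The charges tell the two hydrogens apart: the calculation puts -0.04 e on H1a at the transition state and 0.16 e on H1b.

Next the energies: energies are given in electronic energy at B3LYP-D3(BJ)/def2-SVP in the gas phase, unless something else is named, and a barrier is counted from the minimum at the reactant end of the path. The calculation gives a barrier of 88.8 kcal/mol in electronic energy above the minimum at the reactant end of the path at B3LYP-D3(BJ)/def2-SVP in the gas phase. For the step as a whole it gives a reaction energy of 77.8 kcal/mol in electronic energy between the minima at the two ends of the path at B3LYP-D3(BJ)/def2-SVP in the gas phase.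

That leaves the guesses, one at a time. On the height of the climb, the blind forecast of 82.0 kcal/mol for the barrier in electronic energy above the minimum at the reactant end of the path at B3LYP-D3(BJ)/def2-SVP in the gas phase came out 6.8 kcal/mol too low. On the hydrogen that was pictured as moving away, the blind forecast of 1.55 Å for C1-H1a at the transition state came out 0.25 Å too short. On the hydrogen that was pictured as staying close, the forecast of 1.25 Å for C1-H1b came out 0.01 Å too short, which counts as a hit. On the place of the saddle point along the path, the blind forecast that the transition state would be late does not hold: this is a central transition state.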